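What could the forecaster see? I list it. Two drawn reactants, `[H]/N=C(/N=[CH:6]/C)OC` and `[O:1]=[CH2:2]`. One drawn product, `[H]/N=C(/N=[C:6](/C)[O:1][CH3:2])OC`. The list of bonds that change. The method and the medium. What it had no sight of: any energy, any length, any bond order from the calculation.

I read the structures myself before going on. In the reactant C6 carries H6, a methyl group and a double bond to nitrogen. In the product C6 carries O1, and the former H6 sits on C2. So C6-H6 breaks. C2-H6 forms. C6-O1 forms. C2-O1 drops to a single bond. Four atoms take part, C6, H6, C2 and O1, and they make a ring of four.

Now the forecaster's reasoning. The forecaster pictured H6 leaving as a hydride toward the carbonyl carbon. It reasoned that the nitrogen next to the imine carbon would help the hydrogen leave. The forecaster thought the methyl group would steady positive character growing on that carbon. The forecaster judged formaldehyde an excellent acceptor. Against that, the forecaster argued that a ring of four atoms would be an awkward arrangement for the orbitals. The barrier was therefore expected to be high. For the geometry, the forecaster expected the hydrogen to sit somewhat closer to its new partner. It reasoned that the attack of oxygen would come behind the hydride motion, so that the carbon-oxygen distance should still be long. The forecaster concluded that one advanced change and one partly made bond would give a central transition state.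

I turn to the calculation, geometry before energy. The saddle point shows 1.33 Å for C2-H6 and 1.92 Å for C6-O1 and 1.40 Å for C6-H6 at the transition state.

How far has each bond changed there? A convention comes in here: charges are IAO charges and bond orders are Wiberg bond orders in the IAO basis, at B3LYP-D3(BJ)/def2-SVP on the data set's geometries. On the bond that breaks: C6-H6 has made 60% of its change in bond order at the transition state. On the two that form: C2-H6 has made 51% of its change in bond order, and C6-O1 has made 35% of its change in bond order. I set two of them side by side: at the transition state, C6-O1 is less advanced than C6-H6. The carbonyl bond appears as C2-O1 with a bond order of 1.21 at the transition state. Over the three bonds: on average the three forming and breaking bonds stand at 49% of their change in bond order.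

Where does the charge sit? The calculation gives 0.32 e on C6 and -0.54 e on O1. The hydrogen in the ring carries 0.08 e on H6.

Now I need energies, and their convention: barriers are counted from the separate reactants, each as the data set optimised it on its own; unless something else is named they are given in electronic energy, in the gas phase, at B3LYP-D3/TZVP. The energies are the RGD1 data set's own, at B3LYP-D3/TZVP; the set assigned the saddle point to this reaction with a trained classifier and reports no path followed from it at a DFT level; bond orders and charges are ours, at B3LYP-D3(BJ)/def2-SVP on the data set's geometries.

How high is the climb? The calculation gives a barrier of 65.3 kcal/mol in electronic energy at B3LYP-D3/TZVP in the gas phase (above the separate reactants, each as the data set optimised it on its own). Between the two sides it gives a reaction energy in electronic energy at B3LYP-D3/TZVP in the gas phase (between the molecules of the two sides, each as the data set optimised it on its own) that comes to -19.8 kcal/mol. For the way back it gives an 85.1 kcal/mol reverse barrier in electronic energy at B3LYP-D3/TZVP in the gas phase (above the product as the data set optimised it on its own).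

I go through the verdicts one at a time. On the new bond to hydrogen: the blind forecast of 1.40 Å for C2-H6 at the transition state came out 0.07 Å too long, which counts as a hit. On the new bond to oxygen: the forecast of 1.90 Å for C6-O1 came out 0.02 Å too short, which counts as a hit. On the look of the saddle point: the blind forecast that the transition state would be central holds: the transition state is central. On the height: the blind forecast of 45.0 kcal/mol for the barrier in electronic energy at B3LYP-D3/TZVP in the gas phase (above the separate reactants, each as the data set optimised it on its own) came out 20.3 kcal/mol too low.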